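`C[C:4]#[N+:7][N-:1]/[CH:9]=[N:8]/c1ccccc1F`

What has to be made and what has to be broken among C4-N8, C4-N7, N1-C9 and C9-N8 in `C[C:4]#[N+:7][N-:1]/[CH:9]=[N:8]/c1ccccc1F>>C[c:4]1[n:7][n:1][cH:9][n:8]1-c1ccccc1F`?

As drawn, from left to right, this step is a ring closure of an N-imidoyl nitrile imine to a 4H-1,2,4-triazole.

What stands on the left? One open-chain molecule with a formal positive charge on N7 and a formal negative charge on N1, its chain ending at C4 on one side and at N8 on the other.

What stands on the right? One molecule with no formal charge on any atom, built round a five-membered ring of two carbons and three nitrogens.

Which bond is new on the product side? C4-N8 forms, and this one new bond joins the two ends of the chain.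

Which bonds are gone? None: no pair of bonded atoms in the reactant comes apart.

How do the drawn bond orders differ, with the ring written in alternating single and double bonds? C4-N7, drawn triple on the left, drops to a double bond. N1-C9, drawn single, rises to a double bond. C9-N8, drawn double, drops to a single bond.

What sits at the reacting atoms? C4 bears a methyl group, C9 a hydrogen, and N8 a phenyl ring with a fluorine on the ring carbon next to the point of attachment.

In this class one molecule becomes another; the geometries, the harmonic frequencies and the energies all come from one level, B3LYP-D3(BJ)/def2-SVP in the gas phase; both reaction energies are differences between the reactant and the product, each at its lowest located minimum, product side less reactant side. For this step the calculation gives a reaction energy of -48.9 kcal/mol in electronic energy and of -46.6 kcal/mol with zero-point energy: its correction is +2.3 kcal/mol. Zero-point energy is what vibrations hold even at absolute zero, and the correction is its change from the reactant side to the product side; as many molecules leave as entered, and what changes is how stiff the vibrations are. Leaving the class aside and counting all 17,607 computed steps in which one molecule becomes another, none larger than 26 non-hydrogen atoms, the corrections have their median at 0.0 kcal/mol; -0.9 kcal/mol to +1.9 kcal/mol holds four in five; a step of an unknown class can go by the rule by the count of molecules: its electronic reaction energy alone, with a margin of 1.9 kcal/mol. Narrowed to this class (65 counted steps) the median correction is +2.4 kcal/mol and four in five fall between +2.1 kcal/mol and +2.7 kcal/mol; this step lies inside that range. The class's own rule puts the reaction energy with zero-point energy of a further step of the class at its electronic reaction energy plus 2.4 kcal/mol, margin 0.3 kcal/mol, and at least four in five of the counted corrections lie that near the median; both margins are on the correction between the two kinds of energy, neither on the level's own error. Worked on this step, the rule by the count of molecules keeps -48.9 kcal/mol; the calculation has -46.6 kcal/mol; the two lie 2.3 kcal/mol apart, outside the count's margin of 1.9 kcal/mol. The class's rule, worked likewise: -48.9 kcal/mol plus 2.4 kcal/mol gives -46.5 kcal/mol, and that lies 0.1 kcal/mol from the computed -46.6 kcal/mol, inside the class's margin of 0.3 kcal/mol; of the two the class's rule lands nearer. This step's electronic reaction energy is better taken from ωB97M-V/def2-TZVP, which on the same geometries gives -56.8 kcal/mol.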